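Question: for the step `COC(=O)[C:9]1=[C:5](OC(C)=O)[C@H:6]2O[C@@H:2]1[CH:1]=[CH:8]2>>COC(=O)[c:9]1[c:5](OC(C)=O)[cH:6]o[cH:2]1.[CH:8]#[CH:1]`, how high is the barrier, and how do the bonds change along the path?

In the reactant, C9 carries the methyl ester group and C5 carries the acetoxy group, and these two carbons are joined by a double bond. C2 is the bridgehead next to C9, and C6 is the bridgehead next to C5. An oxygen atom links C2 and C6. The other bridge is the C1-C8 double bond, whose two carbons bear only hydrogen.

As drawn, from left to right, this step is a retro-Diels-Alder loss of an alkyne from a 7-oxanorbornadiene to a furan.

As drawn, C6-C8 and C2-C1 break and no new bond forms. C6-C5 and C9-C2 gain double-bond character, C5-C9 drops to a single bond, and C1-C8 becomes a triple bond. What remains is the furan `COC(=O)c1cocc1OC(C)=O` and the alkyne `C#C`.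

The forecaster reasoned that a cycloreversion of this kind would run as one concerted event with a single transition state and no intermediate. It argued that the ester group would conjugate with the developing C9-C2 double bond and that the acetoxy oxygen would donate into the developing C6-C5 double bond. The forecaster concluded that neither effect would be strong enough to make one bond lead, so C6-C8 and C2-C1 should stretch together. The forecaster judged that both bonds would have to be well stretched before the furan took shape, and it expected a central transition state. The forecaster reasoned that the two substituents would soften the ring only modestly, and it estimated the barrier from that.

Now the path itself. What follows is electronic energy at B3LYP-D3(BJ)/def2-SVP in the gas phase wherever nothing else is named, with each barrier counted from the minimum at the reactant end of the path. By bond order is meant the Wiberg bond order in the IAO basis, by charge the IAO charge.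

Take the bonds C6-C8 and C2-C1: at 24% of the stretch of the path in which the bonds change the electronic energy at B3LYP-D3(BJ)/def2-SVP in the gas phase is 23.9 kcal/mol above the minimum at the reactant end of the path, with C6-C8 at 1.93 Å (bond order 0.72), C2-C1 at 1.80 Å (0.79).

Where does the transition state lie? The transition state lies at 53% of the stretch of the path in which the bonds change. The blind forecast that the transition state would be central does not hold: judged by how far the bond changes have come, the transition state is late.

Do C6-C8 and C2-C1 change together or one after the other? C6-C8 reaches half of its change at 43% of the stretch of the path in which the bonds change, and C2-C1 reaches half of its change at 48% of that stretch. As for the sequence, the blind forecast that the two bonds would change together along the path is left without a verdict here.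

Regarding the shape of the path, the forecast that the path would run in one stage holds: the path has a single stage.

How high is the climb? The transition state stands at a barrier of 38.5 kcal/mol in electronic energy above the minimum at the reactant end of the path at B3LYP-D3(BJ)/def2-SVP in the gas phase. Beside it stands a barrier of 43.4 kcal/mol in electronic energy above the minimum at the reactant end of the path at ωB97M-V/def2-TZVP//B3LYP-D3(BJ)/def2-SVP in the gas phase. The blind forecast of 32.0 kcal/mol for the barrier in electronic energy above the minimum at the reactant end of the path at B3LYP-D3(BJ)/def2-SVP in the gas phase lies 6.5 kcal/mol under the calculated value.

Beyond the transition state, look again at C6-C8 and C2-C1: at 74% of the stretch of the path in which the bonds change the electronic energy at B3LYP-D3(BJ)/def2-SVP in the gas phase is 33.0 kcal/mol above the minimum at the reactant end of the path, with C6-C8 at 2.41 Å (bond order 0.14), C2-C1 at 2.32 Å (0.17).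

The point at 74% of that stretch is not the path's end: its energy stands 21.1 kcal/mol above the minimum at the product end of the path. The step has a reaction energy in electronic energy between the minima at the two ends of the path at B3LYP-D3(BJ)/def2-SVP in the gas phase that comes to 11.9 kcal/mol.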